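`c1ccc([C:6]#[N+:2][CH2-:9])cc1.N#CC[CH:3]=[CH2:1]`

Take the bonds to be made, C6-C3 and C9-C1, and find them in the reaction as drawn: `c1ccc([C:6]#[N+:2][CH2-:9])cc1.N#CC[CH:3]=[CH2:1]>>N#CC[C@@H:3]1[C:6](c2ccccc2)=[N:2][CH2:9][CH2:1]1`.

The step drawn here, read from left to right, is a 1,3-dipolar cycloaddition of a nitrile ylide to an alkene.

What stands on the left side? You have two molecules. The first is the ylide, `c1ccc([C:6]#[N+:2][CH2-:9])cc1`. Its C6 carries a phenyl ring, N2 bears a formal plus charge, and C9, a methylene end, bears a formal minus charge. The second is `N#CC[CH:3]=[CH2:1]`, an alkene whose double bond joins C3 and C1. C3 carries one hydrogen and a cyanomethyl group, and C1 is a methylene end.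

Which atom meets which? The substituted alkene carbon C3 meets the phenyl-bearing C6 in the new bond C6-C3, and the two methylene ends meet in the new bond C9-C1.

And what stands on the right side? You now have one molecule, `N#CC[C@@H:3]1[C:6](c2ccccc2)=[N:2][CH2:9][CH2:1]1`, with a five-membered ring of C3, C6, N2, C9 and C1. Does any bond break? None breaks outright, but C3-C1 drops to a single bond. The carbon-nitrogen triple bond of the ylide appears as a double bond in the ring, and the product carries no formal charges. C3 is now a stereocentre, drawn with one configuration.

The geometries, the harmonic frequencies and the energies all come from one level, B3LYP-D3(BJ)/def2-SVP in the gas phase; both reaction energies are differences between the separate, relaxed molecules of the two sides, product side less reactant side; the class is one in which two molecules become one; each species counts as an ideal gas at 1 atm, 298.15 K.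

A correction of +20.0 kcal/mol leads from this step's reaction energy of -72.7 kcal/mol in electronic energy to -52.7 kcal/mol in free energy.

Two molecules end as one, so free motion has turned into vibration: the entropy term alone comes to +15.3 kcal/mol; zero-point energy and thermal enthalpy make up the other +4.7 kcal/mol of the correction.

For the 22,021 computed steps of whatever class in which two molecules become one, the largest with 28 non-hydrogen atoms, around a median of +18.1 kcal/mol, four in five of the corrections lie from +16.1 kcal/mol to +19.7 kcal/mol; where no class is known, add 18.1 kcal/mol to the electronic reaction energy and keep a margin of 2.0 kcal/mol. That margin comes from the classes counted, most of them cycloadditions, and does not hold for every class: many steps that join two molecules add only about 15 kcal/mol.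

Within the class, over 262 counted steps, the correction has its median at +19.4 kcal/mol; +18.3 kcal/mol to +20.3 kcal/mol holds four of five; the step told here stands inside that range.

On a further step of the class the estimate of the reaction energy in free energy is its electronic reaction energy plus 19.4 kcal/mol, give or take 1.1 kcal/mol (how far that range reaches from its median); what the margin covers is the correction's spread, not the error of a reaction energy.

For this step the coarser estimate is -54.6 kcal/mol, the computed value -52.7 kcal/mol: 1.9 kcal/mol away, inside the coarser rule's margin of 2.0 kcal/mol.

The class's rule on this step: -72.7 kcal/mol plus 19.4 kcal/mol gives -53.3 kcal/mol, 0.6 kcal/mol from the computed -52.7 kcal/mol, inside the class's margin of 1.1 kcal/mol; here the class's rule comes nearer.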